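How high is the barrier for `C[B:8](c1ccc(C#N)cc1)[CH2:4][C:5]#[N:1]>>C[B:8](c1ccc(C#N)cc1)[N:1]=[C:5]=[CH2:4]`, and what does its transition state look like?

The forecaster pictured B8 bridging both ends of the three-atom unit at the transition state. The step drawn here, read from left to right, is a 1,3 shift of boron from carbon to nitrogen in alpha-boryl nitriles.

Before any number, stay with the drawing and read it atom by atom. On the left, B8 carries a methyl group, a para-cyanophenyl ring and the methylene carbon C4, which makes three bonds to carbon. C4 is bonded to C5, and C5 is joined to N1 by a triple bond. On the right, B8 keeps the same methyl group and the same ring, and its third bond now goes to N1. C4 carries two hydrogens on both sides of the arrow, and the cyano group on the ring is drawn alike on both sides. C4, C5 and N1 now form a chain of two double bonds, a ketenimine unit. So B8-C4 breaks and B8-N1 forms in the same step. C4-C5 rises to a double bond, and C5-N1 is drawn double where it was drawn triple.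

From these structures the forecaster reasoned that the empty p orbital on boron would accept electron density from the lone pair on N1, and that the carbon-boron bond would be released meanwhile. The para-cyanophenyl ring should withdraw electron density and leave B8 more Lewis acidic. The forecaster argued that a more eager B8 would strengthen the forming interaction and lower the barrier. The nitrogen of a nitrile was thought to be a modest donor. The forecaster thought that the strong boron-nitrogen bond being formed would compensate for the lost carbon-boron bonding. Against this, the ketenimine should be a less stable arrangement of the unit than the nitrile. The forecaster concluded that these items would roughly balance, and that the transition state should sit near the middle. The forecaster guessed a figure for the barrier from this balance. B8-C4 should stretch from its normal covalent length, and B8-N1 should be comparably long at the transition state. The geometry would then be essentially symmetric across the bridging boron.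

Now for the calculation, with the geometry taken ahead of the height. The path runs in one stage. Its saddle point shows a single imaginary frequency of 273i cm-1. Inside that mode, of the stretching of the two forming and breaking bonds in the imaginary mode, B8-C4 makes up 79%.

Take the breaking bond next. It starts as B8-C4 at 1.61 Å at the reactant end of the path. The saddle point holds it as B8-C4 at 2.07 Å at the transition state. The forecast of 2.00 Å for B8-C4 was 0.07 Å too short, which counts as a hit.

Now look at the forming bond from its finished form. It ends as B8-N1 at 1.40 Å at the product end of the path. Read back along the path, that bond stands as B8-N1 at 1.70 Å at the transition state. The forecast of 1.90 Å for B8-N1 was 0.20 Å too long.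

How is charge spread over the reacting atoms? Charges are IAO charges and bond orders are Wiberg bond orders in the IAO basis, at B3LYP-D3(BJ)/def2-SVP. The computed charges open with B8 with a charge of 0.33 e at the reactant end of the path, C4 with a charge of -0.41 e and N1 with a charge of -0.24 e. At the saddle point the same atoms carry B8 with a charge of 0.31 e at the transition state, C4 with a charge of -0.36 e and N1 with a charge of -0.25 e.

Bond orders come next. The two bonds to boron carry a bond order of 0.60 for B8-N1 and a bond order of 0.43 for B8-C4. The carbon-carbon and carbon-nitrogen links of the unit carry a bond order of 1.38 for C4-C5 and a bond order of 2.20 for C5-N1.

How far have the bonds to boron come? B8-N1 has made 47% of its change in bond order, and B8-C4 has made 61% of its change in bond order. On average the two forming and breaking bonds stand at 54% of their change in bond order. Alongside this, the step shows a synchronicity of 0.87 at the transition state. As for where the saddle point sits along the path, the blind forecast that the transition state would be central holds: this is a central transition state.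

That leaves the height of the climb. For the energies, here the level is ωB97M-V/def2-TZVP//B3LYP-D3(BJ)/def2-SVP in the gas phase, energies are told in electronic energy with zero-point energy and a barrier is measured from the minimum at the reactant end of the path, save where something else is named. The step as drawn carries a reaction energy that comes to -2.1 kcal/mol between the minima at the two ends of the path, in electronic energy with zero-point energy at ωB97M-V/def2-TZVP//B3LYP-D3(BJ)/def2-SVP in the gas phase.

Continuum media get a brief look. The barrier, counted from the reactant at its lowest located minimum, rises by 1.4 kcal/mol on the way from the gas phase into a conductor-like polarizable continuum model of toluene, at B3LYP-D3(BJ)/def2-SVP, in electronic energy. Next to that, the barrier, counted from the reactant at its lowest located minimum, rises by 2.6 kcal/mol on the way from the gas phase into a conductor-like polarizable continuum model of acetonitrile, at B3LYP-D3(BJ)/def2-SVP, in electronic energy. In the third case, the barrier, counted from the reactant at its lowest located minimum, rises by 2.8 kcal/mol on the way from the gas phase into the SMD (solvation model based on density) continuum model of acetonitrile, at B3LYP-D3(BJ)/def2-SVP, in electronic energy.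

The last question is how the height depends on the functional. Level after level on the same structures (the saddle point and the minima on both sides, from B3LYP-D3(BJ)/def2-SVP), the barrier in electronic energy with zero-point energy above the minimum at the reactant end of the path in the gas phase reads 25.0 kcal/mol at B3LYP-D3(BJ)/def2-SVP, 22.0 kcal/mol at M06-2X/6-31G(d), 26.6 kcal/mol at ωB97X-D/6-311+G(d,p), 26.1 kcal/mol at ωB97X-D/def2-TZVP and 24.4 kcal/mol at ωB97M-V/def2-TZVP. The blind forecast of 18.0 kcal/mol for the barrier in electronic energy with zero-point energy above the minimum at the reactant end of the path at ωB97M-V/def2-TZVP//B3LYP-D3(BJ)/def2-SVP in the gas phase was 6.4 kcal/mol too low.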